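The groups beside the reacting atoms can be read straight off the drawing: `FC(F)(F)[C:8]1=[C:9](c2ccccn2)[C:2](=[O:5])[C:10](=[O:3])[O:1]1>>[O+:3]#[C-:10].FC(F)(F)[C:8](=[O:1])[C:9](c1ccccn1)=[C:2]=[O:5]`. The step drawn here, read from left to right, is a loss of carbon monoxide from a furan-2,3-dione to an alpha-oxoketene.

The starting molecule, `[O:3]=[C:10]1[O:1][C:8](C(F)(F)F)=[C:9](c2ccccn2)[C:2]1=[O:5]`, has a five-membered ring of four carbons and one oxygen, O1. C8 carries a trifluoromethyl group and is bonded to O1. Its neighbour C9 carries a pyridine ring, attached through the ring carbon beside the pyridine nitrogen. The bond C9-C8 is the one carbon-carbon double bond of the five-membered ring. The other neighbour of C9 is C2, a ketone carbon that bears O5. Beside C2 stands C10, a carbonyl carbon that bears O3 and is also bonded to O1. C10, O3 and O1 therefore make up the ester group of the ring, and the two carbonyl carbons, C2 and C10, are bonded directly to each other. Neither of them carries a substituent.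

Two bonds break in this step, O1-C10 and C10-C2, and these are the two ring bonds at C10. C10 keeps O3 alone, and C10-O3 rises to a triple bond. This pair is the carbon monoxide, `[C-]#[O+]`. O1 stays on C8, where O1-C8 rises to a double bond. C9-C8 drops to a single bond, and C2-C9 rises to a double bond. The five-membered ring is gone in the second product, the open chain `[O:5]=[C:2]=[C:9]([C:8](=[O:1])C(F)(F)F)c1ccccn1`. New in it are a ketone carbonyl at C8, which keeps the trifluoromethyl group, and a ketene unit in which C9, with its pyridine ring, is double-bonded to C2, and C2 to O5.

In this class one molecule passes through the saddle point; level, geometries and harmonic frequencies: B3LYP-D3(BJ)/def2-SVP, gas phase; both barriers count from the reactant at its lowest located minimum. Zero-point energy is what a molecule's vibrations keep at absolute zero; a barrier takes in its change from starting point to saddle point. This reaction's barrier: 29.8 kcal/mol in electronic energy, 26.8 kcal/mol with zero-point energy; the correction is -3.0 kcal/mol. 313 reactions of the class are counted: their median correction is -2.8 kcal/mol, and four of five run from -3.0 kcal/mol to -2.5 kcal/mol. For a further reaction of the class: its electronic barrier less 2.8 kcal/mol, margin 0.3 kcal/mol: enough in at least four of five counted reactions. What the median correction gives here, 27.0 kcal/mol, misses the computed 26.8 kcal/mol by 0.2 kcal/mol: inside the margin.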